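Notes to self, one step as drawn: `C(c1c(N)nc([c:7]([Cl:2])n1)N)(=O)N(C)CCN(C)C.C1CCC[NH:1]1>>CN(C)CCN(C)C(c1n[c:7]([NH+:1]2CCCC2)c(nc1N)N)=O.[Cl-:2]`.

The forecaster reasoned that with no base around the step would end in an ammonium centre paired with chloride. It argued that nothing in the gas phase would support that charge separation, so the step should be costly.

As drawn, the step is an attack by a neutral amine on a chlorine-bearing heteroaryl carbon.

Reading the drawing, the substrate's six-membered ring holds two nitrogens and carries two amino groups. The pyrrolidine brings N1 to C7, the carbon bearing Cl2. C7-N1 forms and C7-Cl2 breaks. In the drawn product N1 bears a hydrogen and a positive charge, and chloride is a separate ion.

The forecaster judged the ring poorly activated. It reasoned that the adjacent ring nitrogen could accept negative charge. It also reasoned that the two amino groups would donate electrons into the positions that would have to carry that charge. The amide group was thought to help only inductively because it sat meta to C7. The forecaster expected relief mainly from the attraction between the incipient ammonium and the departing chloride. The forecaster concluded with one firm value for the barrier.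

The forecaster reasoned that charge separation would be tolerable only once the new bond could stabilise the ring. It expected C7-N1 to be well formed at the transition state and longer than a finished bond. It expected C7-Cl2 to be clearly stretched from its normal value.

Now the calculation. Behind both geometries and energies stands OrbMol v2 (a neural network potential). Counting starts at the two partners' complex, with gas-phase electronic energy.

How high is the saddle point? The computation returns a barrier of 33.6 kcal/mol. The blind forecast of 34.0 kcal/mol for the barrier proved 0.4 kcal/mol too high. For the step as a whole, the computed value is a -16.7 kcal/mol reaction energy, between the minima at either end, the products staying together as an ion pair. Only one starting conformer and arrangement of the partners was followed.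

Next, the bonds. GFN2-xTB gave the Wiberg bond orders and the charges. At the saddle point the structure has C7-N1 with a bond order of 0.49 in the transition state beside C7-Cl2 with a bond order of 0.63. On the charges, the pyrrolidine has given up electron density at the transition state, and the substrate has taken up electron density at the saddle point.

Then the lengths, forming bond first. In the product the structure shows a C7-N1 distance of 1.46 Å at the path's end. The saddle point has C7-N1 measuring 1.80 Å at the saddle. The forecast of 1.65 Å for C7-N1 ended up 0.15 Å too short.

For the breaking bond, the reactant has C7-Cl2 of length 1.74 Å in the path's first minimum. The computed saddle point shows C7-Cl2 of length 2.02 Å at the saddle point. The forecast of 2.25 Å for C7-Cl2 lay 0.23 Å too long. The potential imitates ωB97M-V in def2-TZVPD. The energy of the saddle point was lowered by three tenths of a kcal/mol, to agree with DFT on similar steps.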